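Question: for the rearrangement `C[CH2:9][N:3](/[N:1]=[NH+]/O)[CH2-:5]>>C[CH2:9][CH2:5]/[N:3]=[N:1]/NO`, how high is the barrier at each of the levels applied to one set of optimised structures, and by how much does each other level differ from the level of the geometry?

Answer. The bonds come first. C5-C9 forms and C9-N3 breaks. In the reactant `C[CH2:9][N:3](/[N:1]=[NH+]/O)[CH2-:5]` the nitrogen N3 carries three partners: the ethyl carbon C9, the anionic methylene carbon C5 and the nitrogen N1. The formal negative charge sits on C5, and the formal positive charge sits on the protonated nitrogen next to N1, the one that bears the hydroxyl group. In the product `C[CH2:9][CH2:5]/[N:3]=[N:1]/NO` the ethyl group has left N3 and is attached to C5, so a propyl chain now hangs on N3, and both formal charges are gone. As drawn, N1-N3 rises to a double bond, while the double bond between N1 and its outer nitrogen neighbour becomes single. The migrating carbon C9 moves between two atoms that are themselves bonded. At the saddle point C9, N3 and C5 therefore form a three-membered ring of reacting atoms, and the changing bond N1-N3 lies outside that ring.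

What remains open is a matter of energy. How high is the climb to this saddle point? What does the step release or cost between its two minima? What does each other level give on the same structures?

The convention is stated once: the level is B3LYP-D3(BJ)/def2-SVP in the gas phase and the energies are given in electronic energy, unless something else is named; a barrier is counted from the minimum at the reactant end of the path.

For the barrier, keeping the structures of the saddle point and of the minima on both sides as B3LYP-D3(BJ)/def2-SVP gave them, the barrier in electronic energy above the minimum at the reactant end of the path in the gas phase is 53.3 kcal/mol at B3LYP-D3(BJ)/def2-SVP, 53.2 kcal/mol at M06-2X/def2-TZVP and 52.9 kcal/mol at ωB97M-V/def2-TZVP.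

The reaction energies are taken in the same order of levels. At the geometry's own level the calculation finds a reaction energy of -29.3 kcal/mol in electronic energy between the minima at the two ends of the path at B3LYP-D3(BJ)/def2-SVP in the gas phase. The next level in the order yields a reaction energy of -32.6 kcal/mol in electronic energy between the minima at the two ends of the path at M06-2X/def2-TZVP//B3LYP-D3(BJ)/def2-SVP in the gas phase. The remaining level comes out with a reaction energy of -34.1 kcal/mol in electronic energy between the minima at the two ends of the path at ωB97M-V/def2-TZVP//B3LYP-D3(BJ)/def2-SVP in the gas phase.

Now the shifts of the barrier against the level of the geometry. Set against B3LYP-D3(BJ)/def2-SVP, M06-2X/def2-TZVP//B3LYP-D3(BJ)/def2-SVP moves the barrier, counted from the minimum at the reactant end of the path, by 0.1 kcal/mol, which counts as about the same, both in electronic energy in the gas phase. Set against B3LYP-D3(BJ)/def2-SVP, ωB97M-V/def2-TZVP//B3LYP-D3(BJ)/def2-SVP moves the barrier, counted from the minimum at the reactant end of the path, by 0.4 kcal/mol, which counts as about the same, both in electronic energy in the gas phase.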